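Let us put the reactant on the board and stay there for a moment, with every bond still as drawn. It is `CC1O[C:1]1(/[O+:7]=[C-:9]\C)[CH2:4]C`. C1 is a carbon of a three-membered ring that holds one oxygen, and it carries two further groups. One is the ethyl group, attached through its methylene carbon C4. The other is O7, drawn with a positive charge and a double bond to C9, which is drawn with a negative charge and bears a methyl group. The product is `CC1O[C:1]12[C:9](C)([CH2:4]C)[O:7]2`. In it C1, C9 and O7 make a second three-membered ring, so C1 is now shared by two small rings, and the ethyl group sits on C9.

Reading one drawing against the other gives us the list of changes. C1-C9 forms. C9-C4 forms. C1-C4 breaks. The ethyl group therefore moves from C1 to its new neighbour C9, and the atoms C1, C4 and C9 are the three reacting atoms of the ring at the transition state.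

What do we want to know? Where on the path does the transition state lie? How high is it? And does the ethyl group let go of C1 while it takes hold of C9, or are these separate events?

We need conventions to walk along the path. On the bonds, bond orders are Wiberg bond orders in the IAO basis and charges are IAO charges. On the energies, barriers are counted from the minimum at the reactant end of the path; unless something else is named they are given in electronic energy, in the gas phase, at B3LYP-D3(BJ)/def2-SVP.

Now we walk forward and stop at the top, where the thing to look at is the triangle of C1, C4 and C9 and how the migrating carbon is placed between its old and its new partner. As for the location, the transition state lies at 41% of the stretch of the path in which the bonds change. In the computed structures, at 41% of the stretch of the path in which the bonds change the electronic energy at B3LYP-D3(BJ)/def2-SVP in the gas phase is 61.1 kcal/mol above the minimum at the reactant end of the path, with C1-C9 at 1.86 Å (bond order 0.37), C9-C4 at 1.86 Å (0.52), C1-C4 at 1.84 Å (0.50). The climb comes out as a barrier of 61.1 kcal/mol in electronic energy above the minimum at the reactant end of the path at B3LYP-D3(BJ)/def2-SVP in the gas phase. On the same geometries the second method returns a barrier of 59.7 kcal/mol in electronic energy above the minimum at the reactant end of the path at ωB97M-V/def2-TZVP//B3LYP-D3(BJ)/def2-SVP in the gas phase.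

Beyond the top, we keep our eyes on the same three distances and ask what is left of the old attachment of the ethyl group, and where the ring closure between C1 and C9 stands. Further toward the product, at 73% of the stretch of the path in which the bonds change the electronic energy at B3LYP-D3(BJ)/def2-SVP in the gas phase is 42.1 kcal/mol above the minimum at the reactant end of the path, with C1-C9 at 1.73 Å (bond order 0.67), C9-C4 at 1.61 Å (0.89), C1-C4 at 2.08 Å (0.11).

That leaves our question about the two bonds to the migrating carbon C4, and the calculation finds that along the path C9-C4 and C1-C4 change together.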